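`COc1co[c:5]([N:4]=[N+:7]=[N-:9])[n:3]1>>COc1co[c:5]2[n:4][n:7][n:9][n:3]12`

`c1c[n:3][c:5]([N:4]=[N+:7]=[N-:9])o1>>c1c[n:3]2[n:9][n:7][n:4][c:5]2o1`

Taken from left to right as drawn, the one reaction is an azide-tetrazole ring closure and so is the other.

The methoxy member and the hydrogen member share one reacting frame. On the left-hand side of each stands a five-membered ring of three carbons, one oxygen and the nitrogen N3; its carbon C5, bonded to both the ring oxygen and N3, carries the open azide chain N4, N7, N9, with a formal positive charge on N7 and a formal negative charge on N9. On the right-hand side of each stands a fused bicyclic molecule: two five-membered rings share the C5-N3 bond, the new ring consists of C5, N4, N7, N9 and N3, and the formal charges are gone. The one new bond is N3-N9, and no bond of the left-hand side is gone. C5-N4 rises to a double bond. C5-N3 and N4-N7 each drop to a single bond. The changed group stands on the ring carbon next to N3, the one that is not C5: a methoxy group in the methoxy member, a hydrogen atom in the hydrogen member. That carbon is next to N3 on both sides of each reaction, and the group sits on no atom whose bonds change.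

One definition serves both members: right-hand side less left-hand side, taken between the reactant and the product, each at its lowest located minimum; lower means further towards the negative; at 1.0 kcal/mol or less apart, two reaction energies are too close to call; reactants and products keep their gas-phase structures, and the solvent model is applied to these in a single-point calculation; the reaction energies compared are electronic ones, from the single level B3LYP-D3(BJ)/def2-SVP.

The methoxy member's reaction energy in the gas phase amounts to 18.9 kcal/mol, the hydrogen member's to 15.4 kcal/mol: the hydrogen member is lower in reaction energy by 3.5 kcal/mol.

In a conductor-like polarizable continuum model of toluene the methoxy member shows a reaction energy of 16.2 kcal/mol, the hydrogen member one of 12.1 kcal/mol; the difference comes to 4.1 kcal/mol, and the lower value belongs to the hydrogen member.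

Run the hydrogen member's reaction forwards and the methoxy member's backwards, on paper: the energy of that exchange is the hydrogen member's reaction energy less the methoxy member's.

As the medium changes, the methoxy member's reaction energy shifts by -2.7 kcal/mol, the hydrogen member's by -3.3 kcal/mol; with its sign, the difference is -3.5 kcal/mol before and -4.1 kcal/mol after the change, 0.6 kcal/mol apart.

For 217 pairs from 176 reactions of the class, one reaction energy shifts by 3.1 kcal/mol and a pair's difference by 0.2 kcal/mol (median sizes); in eight pairs out of ten the difference changes by 0.4 kcal/mol at most; of 57 pairs with a lower member in the gas phase, that member is still the lower in the conductor-like model of toluene in 47, the other one in none, and the call is too close in 10; this pair was itself counted.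

Looking ahead to the next pair of this class, the difference in the gas phase is kept as the estimate in the conductor-like model of toluene, with 0.4 kcal/mol either way covering eight cases out of ten; in 47 of the 57 ranked pairs the lower member stays the same; one reaction energy alone shifts by 3.1 kcal/mol in the median, at least double the 0.2 kcal/mol of a difference; agreement between the two settings is counted; the accuracy of the continuum model is a separate matter.

Carried over unchanged, this pair's difference would be off by 0.6 kcal/mol, outside the 0.4 kcal/mol allowed; the ranking is the same both times: the hydrogen member lies lower in the gas phase and in the conductor-like model of toluene.

How often such an estimate holds was counted on some computed cases of the class; for further cases it may hold less often.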